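`CC(C)/[N:6]=[CH:3]/[CH:9]=[CH:8]\[O:1][SiH:5](C)C`

N6 carries an isopropyl group and is joined by a double bond to C3, which bears one hydrogen; at the other end of the chain, O1 carries a dimethylsilyl group, whose silicon Si5 holds one hydrogen and two methyl groups, and is joined by a single bond to C8: `CC(C)/[N:6]=[CH:3]/[CH:9]=[CH:8]\[O:1][SiH:5](C)C>>CC(C)[N:6](/[CH:3]=[CH:9]\[CH:8]=[O:1])[SiH:5](C)C`.

The step drawn here, read from left to right, is a 1,5-shift of a silyl group from oxygen to nitrogen.

The reactant is an imine at one end of its chain and a silyl enol ether at the other, with N6 and O1 linked through C3, C9 and C8, and with C9 and C8 joined by a double bond. The product is an enamine at one end and an aldehyde at the other, and C8, with its one hydrogen, is the aldehyde carbon. In the product, N6 carries three groups: the isopropyl group, the dimethylsilyl group and C3. The new bond on the product side is N6-Si5, and the bond that is gone is O1-Si5: Si5 passes from O1 to N6. N6-C3 drops to a single bond. C3-C9 rises to a double bond. C9-C8 drops to a single bond. C8-O1 rises to a double bond.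

A reaction energy is the difference between the reactant and the product, each at its lowest located minimum; the geometries come from B3LYP-D3(BJ)/def2-SVP and stay the same at both levels; electronic energies in the gas phase are used throughout. From M06-2X/def2-TZVP to ωB97M-V/def2-TZVP this step's reaction energy goes from 3.9 kcal/mol to 2.1 kcal/mol: a shift of -1.8 kcal/mol. Over 66 counted steps of this class, the shift has its median at -1.4 kcal/mol; -2.1 kcal/mol to -0.7 kcal/mol holds eight of ten; this step is among those counted and lies inside that span. On a further step of the class, take 1.4 kcal/mol off the value at M06-2X/def2-TZVP, and the result estimates that step's reaction energy at ωB97M-V/def2-TZVP, allowing 0.7 kcal/mol, as far as that span reaches from the median; what the margin covers is the shift's spread among the counted steps, not the error of either level. Worked on this step, 3.9 kcal/mol less 1.4 kcal/mol makes 2.5 kcal/mol, against 2.1 kcal/mol at ωB97M-V/def2-TZVP, 0.4 kcal/mol away, inside the margin.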